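`C[C:9]1=[C:3](N)[C:1](=O)[CH:4]=N1`

C9-C4 forms and C1-C4 breaks in this reaction: `C[C:9]1=[C:3](N)[C:1](=O)[CH:4]=N1>>C[C:9]1([C:3](N)=[C:1]=O)N=[CH:4]1`. The class of this step gathers steps that start from one molecule, drawn from two public data sets and recomputed at one level, in each of which, as here, a carbon-carbon bond forms, a carbon-carbon bond breaks, a carbon-carbon single bond becomes a double bond and a carbon-carbon double bond becomes a single bond. The sorting looks at the changing bonds and at which of them share an atom, at nothing beyond in the molecule; the members hold up to 10 non-hydrogen atoms.

The reactant is a five-membered ring of C9, C3, C1, C4 and one nitrogen. C9 carries a methyl group, has a single bond to the ring nitrogen and a double bond to C3. C3 carries an amino group. C1 is a ketone carbon, set between C3 and C4. C4 carries the only hydrogen on the ring and has a double bond to the ring nitrogen. C4 and C9 are both bonded to that nitrogen, and the new bond joins these two carbons.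

In this one step C1-C3 rises to a double bond and C3-C9 drops to a single bond. At the saddle point the reacting atoms C9, C3, C1 and C4 form a ring of four atoms. The product is an azirine that carries a ketene side chain. The new C9-C4 bond closes a three-membered ring of C9, C4 and the nitrogen. C9 now bears the methyl group and the side chain through C3, C3 bears the amino group, C1 has double bonds to C3 and to its oxygen, and C4 bears its hydrogen.

In this class one molecule passes through the saddle point; level, geometries and harmonic frequencies: B3LYP-D3(BJ)/def2-SVP; an ideal gas, 298.15 K, 1 atm; barriers count from the minimum at the reactant end of the path. To reach a free energy of activation the electronic barrier is corrected for zero-point energy, for thermal enthalpy and, through minus the temperature times its change, for entropy. In electronic energy the barrier is 73.6 kcal/mol, in free energy 70.7 kcal/mol: this step's correction comes to -2.9 kcal/mol. The entropy term alone comes to -0.3 kcal/mol: a single molecule keeps its translation and nearly all its rotation on the way to the saddle point. Over 812 counted steps of the class: a median correction of -2.1 kcal/mol, -3.8 kcal/mol to -0.1 kcal/mol for four in five; this step's correction lies inside that range. With 2.1 kcal/mol taken off, the electronic barrier met the barrier in free energy within 2.0 kcal/mol in at least four of five counted steps; the same serves for a further step of the class. What the median correction gives here, 71.5 kcal/mol, misses the computed 70.7 kcal/mol by 0.8 kcal/mol: inside the margin.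

How often such an estimate holds was counted on some computed cases of the class; for further cases it may hold less often.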